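How high is the barrier for `C1CO[B:7]([CH2:6][C:9]#[CH:3])O1.C1CC1[CH:5]=[O:8]>>C1CO[B:7]([O:8][C@H:5](C2CC2)[CH:3]=[C:9]=[CH2:6])O1`, and how much does that number depend on the level of theory?

Begin with the bonds that have to change: C3-C5 and B7-O8 form, and C6-B7 breaks. Now read the two starting molecules. In `C1CO[B:7]([CH2:6][C:9]#[CH:3])O1`, B7 belongs to a five-membered ring with two oxygens and an ethylene bridge. Outside that ring, B7 carries the methylene carbon C6, which is joined to C9, and C9 is triple-bonded to the terminal carbon C3. In `C1CC1[CH:5]=[O:8]`, the carbonyl carbon C5 carries a cyclopropyl ring and is double-bonded to O8.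

Now look at where those atoms end up in `C1CO[B:7]([O:8][C@H:5](C2CC2)[CH:3]=[C:9]=[CH2:6])O1`. O8 is bonded to B7 and C5, and C5 is bonded to C3. O8-C5 drops to a single bond. C3-C9 drops to a double bond, and C9-C6 rises to a double bond, which leaves a chain of two adjacent double bonds running from C3 to C6.

As drawn, from left to right, this step is a propargylboration of an aldehyde, in which the far end of the triple bond takes the carbonyl carbon over a ring of six.

The saddle point and the minima on both sides were optimised at B3LYP-D3(BJ)/def2-SVP, and every other level here is a single point on those structures. That leaves three questions. How high is the saddle point? How much energy does the whole step release? How far do those numbers differ from level to level?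

For all that follows, barriers are counted from the separated molecules; unless something else is named they are given in electronic energy, in the gas phase, at B3LYP-D3(BJ)/def2-SVP. The geometry's own level gives a barrier of 3.9 kcal/mol in electronic energy above the separated molecules at B3LYP-D3(BJ)/def2-SVP in the gas phase. For the whole step, it gives a reaction energy of -42.9 kcal/mol in electronic energy between the separate, relaxed molecules of the two sides at B3LYP-D3(BJ)/def2-SVP in the gas phase.

Take PBE0-D3(BJ)/def2-TZVP next. The saddle point now stands at a barrier of 4.6 kcal/mol in electronic energy above the separated molecules at PBE0-D3(BJ)/def2-TZVP//B3LYP-D3(BJ)/def2-SVP in the gas phase. The whole step comes out with a reaction energy of -41.7 kcal/mol in electronic energy between the separate, relaxed molecules of the two sides at PBE0-D3(BJ)/def2-TZVP//B3LYP-D3(BJ)/def2-SVP in the gas phase. How large is the shift? Going from B3LYP-D3(BJ)/def2-SVP to PBE0-D3(BJ)/def2-TZVP//B3LYP-D3(BJ)/def2-SVP, in electronic energy in the gas phase, moves the barrier, counted from the separated molecules, by 0.7 kcal/mol, which counts as about the same.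

The remaining level is ωB97X-D/def2-TZVP. Here the calculation arrives at a barrier of 11.6 kcal/mol in electronic energy above the separated molecules at ωB97X-D/def2-TZVP//B3LYP-D3(BJ)/def2-SVP in the gas phase. For the whole step, this single point yields a reaction energy of -38.6 kcal/mol in electronic energy between the separate, relaxed molecules of the two sides at ωB97X-D/def2-TZVP//B3LYP-D3(BJ)/def2-SVP in the gas phase. And the shift for this level? Going from B3LYP-D3(BJ)/def2-SVP to ωB97X-D/def2-TZVP//B3LYP-D3(BJ)/def2-SVP, in electronic energy in the gas phase, raises the barrier, counted from the separated molecules, by 7.7 kcal/mol.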